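Question: which bonds change when the two molecules of this step join, and what does the calculation give for its reaction energy? The step as drawn is `C[CH:1]=[N+:6]=[N-:2].CCOC(=O)C[C:7]#[CH:4]>>CCOC(=O)C[C:7]1=[CH:4][N:2]=[N:6][C@@H:1]1C`. The step drawn here, read from left to right, is a 1,3-dipolar cycloaddition of a diazo compound to an alkyne.

Answer: a methyl group and one hydrogen sit on C1, the carbon end of the diazo compound `C[CH:1]=[N+:6]=[N-:2]`. In the same molecule, N6 in the middle bears the formal positive charge and the terminal N2 bears the formal negative charge. The alkyne `[CH:4]#[C:7]CC(=O)OCC` has one hydrogen on its terminal carbon C4. Its inner carbon C7 carries a methylene group, which links C7 to the carbonyl carbon of an ethyl ester. The product `CCOC(=O)C[C:7]1=[CH:4][N:2]=[N:6][C@@H:1]1C` is a single molecule with a ring of five atoms: C1, C7, C4, N2 and N6. Two bonds form: C1-C7 joins the diazo carbon to the alkyne carbon that bears the methylene group, and N2-C4 joins the terminal nitrogen to the alkyne carbon that bears the hydrogen. C1-N6 drops to a single bond. C7-C4 is drawn as a triple bond in the alkyne and as a double bond in the product. N6 and N2 carry no formal charge on the product side. C1 is a stereocentre in the product, and the drawing gives it one configuration.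

Geometries, harmonic frequencies and energies are all computed at B3LYP-D3(BJ)/def2-SVP in the gas phase; in this class two molecules become one; each reaction energy is the difference between the separate, relaxed molecules of the two sides: what the product side has, less what the reactant side has. This step's reaction energy is -59.1 kcal/mol in electronic energy and -53.6 kcal/mol with zero-point energy: a correction of +5.5 kcal/mol. Joining two molecules into one turns part of their free motion into vibrations; each vibration holds zero-point energy even at absolute zero, and the product side carries more of that energy. Class aside, over 22,029 computed steps in which two molecules become one, none larger than 28 non-hydrogen atoms, the corrections have their median at +4.5 kcal/mol; +3.4 kcal/mol to +5.6 kcal/mol holds four in five; for a step whose class is not counted, that gives: electronic reaction energy plus 4.5 kcal/mol, margin 1.1 kcal/mol. That margin comes from the classes counted, most of them cycloadditions, and holds less often outside them. Set apart as this class, 479 counted steps show a median correction of +4.5 kcal/mol, with +3.7 kcal/mol to +5.4 kcal/mol for four in five; this step lies over that range. The reaction energy with zero-point energy of a further step of this class is estimated by its electronic reaction energy plus 4.5 kcal/mol, the margin being 0.9 kcal/mol (how far that range reaches from its median); the margins told here describe the correction's spread, not the reaction energy's accuracy. This step by the coarser rule: -54.6 kcal/mol, against -53.6 kcal/mol from the calculation, a gap of 1.0 kcal/mol, inside that rule's margin of 1.1 kcal/mol. By the class's median, -59.1 kcal/mol plus 4.5 kcal/mol, the estimate for this step is -54.6 kcal/mol: a gap of 1.0 kcal/mol to the computed -53.6 kcal/mol, outside the class's margin of 0.9 kcal/mol; on this step neither rule is the closer.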